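Study notes on one ring closure. The forecaster could see the structures, the bonds that change, the level, the medium and what was asked, and it could see no number of the calculation. The step as drawn: `FC(F)c1cc[c:4]([N:1]=[N+:6]=[N-:9])[n:8]c1>>FC(F)c1cc[c:4]2[n:1][n:6][n:9][n:8]2c1`.

As drawn, from left to right, this step is an azide-tetrazole ring closure.

Reading the drawing comes next. The azide chain runs from C4 through N1 and N6 to the terminal nitrogen N9. C4 is bonded to the ring nitrogen N8. The difluoromethyl group stands across the six-membered ring from C4. The drawn product carries a five-membered ring fused to the six-membered ring. The new bond is N8-N9, and no bond breaks as drawn.

The forecaster assumed that the azide would have to rotate so that N9 points toward N8. It reasoned that this rotation and the loss of azide linearity would both be part of the barrier. The forecaster thought that N8 had to act as the nucleophile toward N9. It thought that the difluoromethyl group would withdraw electron density from N8. It expected this to raise the barrier somewhat and to shift the transition state a little later. The forecaster reasoned that N8 would need to come closer to N9 before bonding became favorable. The forecaster argued that the step would be strongly bond-forming. It expected the transition state to be reached with the new bond only partly made. It expected N8-N9 there to be noticeably longer than the final bond yet within bonding range. The forecaster guessed a figure for the barrier and one for that distance. The forecaster concluded that the transition state would be central.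

Now the energies, with one convention to fix: unless something else is named, an energy here is an electronic energy at ωB97M-V/def2-TZVP on geometries from B3LYP-D3(BJ)/def2-SVP in the gas phase, and a barrier is counted from the reactant at its lowest located minimum. For the climb, the calculation gives a barrier of 19.8 kcal/mol in electronic energy above the reactant at its lowest located minimum at ωB97M-V/def2-TZVP//B3LYP-D3(BJ)/def2-SVP in the gas phase. The blind forecast of 22.0 kcal/mol for the barrier in electronic energy above the reactant at its lowest located minimum at ωB97M-V/def2-TZVP//B3LYP-D3(BJ)/def2-SVP in the gas phase came out 2.2 kcal/mol too high. The step as a whole comes with a reaction energy in electronic energy between the separate, relaxed molecules of the two sides at ωB97M-V/def2-TZVP//B3LYP-D3(BJ)/def2-SVP in the gas phase that comes to -3.7 kcal/mol.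

Next the new bond: the optimised structure has N8-N9 at 1.97 Å at the transition state. The forecast of 1.95 Å for N8-N9 came out 0.02 Å too short, which counts as a hit. Then the path runs on to N8-N9 at 1.35 Å at the product end of the path. Along the path the bonds change in one stage.

That leaves the look of the saddle point. Charges are IAO charges and bond orders are Wiberg bond orders in the IAO basis, at B3LYP-D3(BJ)/def2-SVP. On the ring nitrogen, the path runs from N8 with a charge of -0.31 e at the reactant end of the path to N8 with a charge of -0.18 e at the transition state. The azide end goes from N9 with a charge of -0.12 e at the reactant end of the path to N9 with a charge of -0.06 e at the transition state. The three changing bonds show a bond order of 0.46 for N8-N9, a bond order of 1.20 for C4-N1 and a bond order of 2.10 for N6-N9. N8-N9 has covered 37% of the way to its product bond order. The blind forecast that the transition state would be central does not hold: the transition state is early.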